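`c1ccc([C:3]#[N+:5][S-:6])cc1.C[C:2](c1ccco1)=[CH2:8]`

Two bonds have to be made on this board, C3-C2 and S6-C8, and no bond is marked to break outright; the step as drawn is `c1ccc([C:3]#[N+:5][S-:6])cc1.C[C:2](c1ccco1)=[CH2:8]>>C[C@:2]1(c2ccco2)[C:3](c2ccccc2)=[N:5][S:6][CH2:8]1`. As drawn, from left to right, this step is a 1,3-dipolar cycloaddition of a nitrile sulfide to an alkene.

Let us read the left side slowly. In the nitrile sulfide, C3 carries the phenyl ring and is triply bonded to N5; N5 bears the formal positive charge and is joined to S6, which bears the formal negative charge. In the alkene, C2 carries a methyl group and a furan ring and is doubly bonded to C8, a methylene end.

Now the right side. C3 keeps its phenyl ring and is doubly bonded to N5, N5 is singly bonded to S6, S6 is bonded to C8, C8 to C2, and C2 to C3. C2 now holds four carbon neighbours: the methyl carbon, the furan carbon, C8 and C3. The formal charges on N5 and S6 are gone. The right-hand molecule carries a five-membered ring with one sulfur, one nitrogen and three carbons.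

Besides the two new bonds, we mark two others on the board. C2-C8 drops to a single bond. C3-N5 is drawn triple on the left and double on the right. The phenyl ring and the furan ring keep their drawn bonds throughout.

We want a path for this, traced from the left side to the right side, with two conventions written up beside it. For the bonds, bond orders are Wiberg bond orders in the IAO basis. For the energies, unless something else is named, an energy here is an electronic energy at B3LYP-D3(BJ)/def2-SVP in the gas phase and a barrier is counted from the complex of the two partners. Along the path the bonds change in one stage.

We walk that path from the left side. Where does the transition state lie? The transition state lies at 45% of the stretch of the path in which the bonds change. To see the atoms at that place, we put C3 beside C2 and S6 beside C8: once 45% of the stretch of the path in which the bonds change lies behind, the electronic energy at B3LYP-D3(BJ)/def2-SVP in the gas phase has come to 16.2 kcal/mol above the complex of the two partners; C3-C2 measures 2.32 Å (bond order 0.26), S6-C8 measures 2.49 Å (0.39).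

How high is the barrier? The calculation finds a 16.2 kcal/mol barrier at B3LYP-D3(BJ)/def2-SVP in the gas phase, in electronic energy, above the complex of the two partners. Beside it stands a 17.6 kcal/mol barrier at ωB97M-V/def2-TZVP//B3LYP-D3(BJ)/def2-SVP in the gas phase, in electronic energy, above the complex of the two partners.

How far have the two forming bonds come at the transition state, counted in bond order? The two forming bonds have made 34% of their change in bond order at the transition state, on average: by that measure (under 40% early, over 60% late) it is early; where it lies on the way, in per cent of the stretch, is another measure.

Then we return to C3-C2 and S6-C8: once 100% of the stretch of the path in which the bonds change lies behind, the electronic energy at B3LYP-D3(BJ)/def2-SVP in the gas phase has come to 16.6 kcal/mol below the complex of the two partners; C3-C2 measures 1.64 Å (bond order 0.88), S6-C8 measures 1.98 Å (0.93).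

The path goes on beyond the point at 100% of that stretch: the energy there is still 11.0 kcal/mol above the minimum at the product end of the path. For the whole step the calculation gives a reaction energy of -27.6 kcal/mol at B3LYP-D3(BJ)/def2-SVP in the gas phase, in electronic energy, between the minima at the two ends of the path. On the same geometries the more reliable ωB97M-V/def2-TZVP gives this step a reaction energy of -38.7 kcal/mol.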